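How far does the barrier of `FC(F)(F)/[CH:9]=[CH:5]/[CH:2]=[CH2:3].C/[CH:8]=[CH:1]/C=O>>C[C@H:8]1[C@@H:9](C(F)(F)F)[CH:5]=[CH:2][CH2:3][C@@H:1]1C=O` differ from level to level when the structures stay put?

Two bonds have to be made: C3-C1 and C9-C8. C3-C2 drops to a single bond, C5-C9 drops to a single bond, C1-C8 drops to a single bond, and C2-C5 rises to a double bond. Look at where these atoms sit. In the fluorinated molecule, C3 is the methylene end of the chain and C9 bears the trifluoromethyl group. In the other molecule, C1 bears the formyl group and C8 bears the methyl group. Read off the product, C1, C8, C9, C5, C2 and C3 make up a six-membered ring, and its remaining carbon-carbon double bond is C2-C5.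

The step drawn here, read from left to right, is a Diels-Alder reaction.

The saddle point in question is exo, with the formyl group s-cis to the C1-C8 double bond, and its reacting atoms form a ring of six atoms. This saddle point and the minima on both sides were optimised at B3LYP-D3(BJ)/def2-SVP in gas phase. Every other level is a single point on those geometries. What barrier does each level give? What reaction energy goes with it? And how far, and in which direction, does each level shift the barrier?

What follows is electronic energy at B3LYP-D3(BJ)/def2-SVP in the gas phase, with each barrier counted from the separated molecules, wherever nothing else is named.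

Begin where the geometries were found. The calculation gives a barrier of 11.7 kcal/mol in electronic energy above the separated molecules at B3LYP-D3(BJ)/def2-SVP in the gas phase. The whole step carries a -42.0 kcal/mol reaction energy in electronic energy between the separate, relaxed molecules of the two sides at B3LYP-D3(BJ)/def2-SVP in the gas phase.

Now keep the functional and take another basis set, B3LYP-D3(BJ)/6-31G(d). On those geometries, the step has a barrier of 11.4 kcal/mol in electronic energy above the separated molecules at B3LYP-D3(BJ)/6-31G(d)//B3LYP-D3(BJ)/def2-SVP in the gas phase. For the whole step, there is a -41.0 kcal/mol reaction energy in electronic energy between the separate, relaxed molecules of the two sides at B3LYP-D3(BJ)/6-31G(d)//B3LYP-D3(BJ)/def2-SVP in the gas phase. In electronic energy in the gas phase, the change from B3LYP-D3(BJ)/def2-SVP to B3LYP-D3(BJ)/6-31G(d)//B3LYP-D3(BJ)/def2-SVP moves the barrier, counted from the separated molecules, by 0.3 kcal/mol: the two values count as about the same.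

Next, keep the basis set of the geometry's own level and take another functional, PBE0-D3(BJ)/def2-SVP. On the same geometries, the step shows a barrier of 10.0 kcal/mol in electronic energy above the separated molecules at PBE0-D3(BJ)/def2-SVP//B3LYP-D3(BJ)/def2-SVP in the gas phase. The two sides of the step are separated by a -52.1 kcal/mol reaction energy in electronic energy between the separate, relaxed molecules of the two sides at PBE0-D3(BJ)/def2-SVP//B3LYP-D3(BJ)/def2-SVP in the gas phase. In electronic energy in the gas phase, the change from B3LYP-D3(BJ)/def2-SVP to PBE0-D3(BJ)/def2-SVP//B3LYP-D3(BJ)/def2-SVP lowers the barrier, counted from the separated molecules, by 1.7 kcal/mol.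

The remaining level pairs that functional with a third basis set, PBE0-D3(BJ)/def2-TZVP. On those same geometries, the calculation yields a barrier of 14.9 kcal/mol in electronic energy above the separated molecules at PBE0-D3(BJ)/def2-TZVP//B3LYP-D3(BJ)/def2-SVP in the gas phase. For the whole step, the figure is a -43.3 kcal/mol reaction energy in electronic energy between the separate, relaxed molecules of the two sides at PBE0-D3(BJ)/def2-TZVP//B3LYP-D3(BJ)/def2-SVP in the gas phase. In electronic energy in the gas phase, the change from B3LYP-D3(BJ)/def2-SVP to PBE0-D3(BJ)/def2-TZVP//B3LYP-D3(BJ)/def2-SVP raises the barrier, counted from the separated molecules, by 3.2 kcal/mol.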